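`[CH:9]#[N+:7][S-:3].C[C:1](c1cccs1)=[O:4]`

The carbonyl carbon C1 of `C[C:1](c1cccs1)=[O:4]` carries a methyl group and a thiophene ring beside its double bond to O4. In `[CH:9]#[N+:7][S-:3]` the terminal carbon C9 carries one hydrogen and is triply bonded to N7, which bears the formal positive charge, and S3, attached to N7, bears the formal negative charge. The sulfur of the thiophene ring is a separate atom and takes no part in the bonds that change as drawn. The two partners are drawn as giving `C[C@:1]1(c2cccs2)[CH:9]=[N:7][S:3][O:4]1`. The step drawn here, read from left to right, is a 1,3-dipolar cycloaddition of a nitrile sulfide to a carbonyl group. This way round is one of two ways in which these two partners could add; calculation alone does not settle which way such partners take in an experiment.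

Two bonds form, C9-C1 and S3-O4. C1-O4 drops to a single bond, and C9-N7 drops from a triple to a double bond. The product holds a five-membered ring. Its atoms run C1, C9, N7, S3, O4 and back to C1. C9 keeps its hydrogen, and N7 stays attached to S3. C1 ends up with four different groups: the methyl group, the thiophene ring, C9 and O4. The product is drawn with no formal charges on N7 and S3.

The drawing leaves open what the path costs and where its summit lies. In the account that comes next, what follows is electronic energy at B3LYP-D3(BJ)/def2-SVP in the gas phase, with each barrier counted from the complex of the two partners, wherever nothing else is named, and by bond order is meant the Wiberg bond order in the IAO basis, by charge the IAO charge.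

The pairs of atoms to look at are C9 with C1 and S3 with O4. The point at 3% of the stretch of the path in which the bonds change has an electronic energy at B3LYP-D3(BJ)/def2-SVP in the gas phase of 9.8 kcal/mol above the complex of the two partners, with 2.54 Å for C9-C1 (bond order 0.06), 2.72 Å for S3-O4 (0.04).

Where does the transition state lie? 46% of the stretch of the path in which the bonds change lies before the transition state. Early or late is judged here by the bond orders: on average the two forming bonds have come 41% of their way at the transition state (early under 40%, late over 60%), which makes it central; the place on the way, in per cent of the stretch, is a second measure. The path has a single stage.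

How high does the transition state stand? The climb comes out as a 22.3 kcal/mol barrier at B3LYP-D3(BJ)/def2-SVP in the gas phase, in electronic energy, above the complex of the two partners. Beside it stands a 24.8 kcal/mol barrier at ωB97M-V/def2-TZVP//B3LYP-D3(BJ)/def2-SVP in the gas phase, in electronic energy, above the complex of the two partners.

What lengths and bond orders do C9-C1 and S3-O4 have at the close of the stretch in which the bonds change? The point at 97% of the stretch of the path in which the bonds change has an electronic energy at B3LYP-D3(BJ)/def2-SVP in the gas phase of 3.0 kcal/mol above the complex of the two partners, with 1.54 Å for C9-C1 (bond order 0.92), 1.94 Å for S3-O4 (0.75). At 97% of that stretch the path is not yet at its end: the energy there lies 7.5 kcal/mol above the minimum at the product end of the path. The calculation gives a reaction energy of -4.5 kcal/mol at B3LYP-D3(BJ)/def2-SVP in the gas phase, in electronic energy, between the minima at the two ends of the path. This step's reaction energy is better taken from ωB97M-V/def2-TZVP, which on the same geometries gives -17.3 kcal/mol.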